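Which groups sit on the reacting atoms of `COC[S@@:3](=O)[O:2][C:7](C)(C)[C:9]#[CH:8]>>COC[S:3](=O)([CH:8]=[C:9]=[C:7](C)C)=[O:2]`? As drawn, from left to right, this step is a [2,3] rearrangement of a propargyl sulfinate to an allenyl sulfone.

What surrounds the sulfur and the carbon chain on the left? S3 is a stereocentre and carries a methoxymethyl group, a doubly bonded oxygen and O2. O2 links S3 to C7, a tertiary carbon with two methyl groups. C7 also bears C9, which is triple-bonded to the terminal carbon C8, and C8 carries one hydrogen.

Which bonds are made and lost? C8-S3 forms, joining the sulfur to the terminal alkyne carbon, and C7-O2 breaks. At the saddle point, S3, O2, C7, C9 and C8 form a ring of five atoms.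

What is new in the product? O2-S3 rises to a double bond, and S3 now bears two doubly bonded oxygens and C8. C9-C7 rises to a double bond, and C8-C9, triple on the left, is double on the right. C8, C9 and C7 now make up an allene, with S3 and a hydrogen on C8.

The geometries come from B3LYP-D3(BJ)/def2-SVP; the barriers, electronic energies in the gas phase, count from the reactant at its lowest located minimum. This step's barrier reads 29.3 kcal/mol at B3LYP-D3(BJ)/def2-SVP and 30.5 kcal/mol at ωB97M-V/def2-TZVP, a move by +1.2 kcal/mol. The median move among 85 steps of its class computed alike is -4.6 kcal/mol; eight of ten moves range from -6.4 kcal/mol to +0.5 kcal/mol: this step lies over the upper end of that span. A median move of -4.6 kcal/mol is less than the scatter around it: the allowance counts for more than the median; take the barrier at B3LYP-D3(BJ)/def2-SVP of a next step computed alike and add the median of its class; the barrier at ωB97M-V/def2-TZVP should lie within 5.1 kcal/mol of that: eight of ten or more of the steps counted came within the allowance. The bare distance between this step's two barriers is 1.2 kcal/mol; with the median added the sum reads 24.7 kcal/mol and misses by 5.8 kcal/mol: outside the allowance; on this step the median added makes the miss larger, not smaller. This step is one of the 85 steps counted.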